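`C[C:9]([CH3:10])=[C:8](C)[N-:4][N+:2]#[C:1]c1ccc(Br)cc1`

Note to self, reading the drawing. C1 is the end carbon of the nitrile imine and carries a para-bromophenyl ring. C10 is the carbon of a methyl group on C9, H10 is one of its three hydrogens, and C9 carries a second methyl group. C9 is double-bonded to C8, which has a methyl group of its own and is bonded to N4. The whole step as drawn: `C[C:9]([CH3:10])=[C:8](C)[N-:4][N+:2]#[C:1]c1ccc(Br)cc1>>C[C:9](=[CH2:10])/[C:8](C)=[N:4]\[N:2]=[CH:1]\c1ccc(Br)cc1`.

As drawn, from left to right, this step is a [1,6] shift of hydrogen from a methyl group, cis to the dipole on the far carbon of the vinyl group, to the nitrile carbon of an N-vinyl nitrile imine, giving an azine. This shift is one of two rival steps of this nitrile imine, and this calculation does not show it to beat the other, ring closure to a 4H-pyrazole.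

The left-hand molecule is the nitrile imine: neutral overall, with a formal minus charge on N4, a formal plus charge on N2 and a triple bond between N2 and C1. The right-hand molecule is the azine, a neutral isomer of it with no formal charges and with a terminal methylene group at C10 in place of the methyl group. The chain from C10 to C1 runs through C9, C8, N4 and N2, six heavy atoms in all, with H10 at one end on the left and at the other end on the right. One bond forms and one breaks: H10-C1 is new, and H10-C10 is gone. The other changes lie along the chain. C10-C9 rises to a double bond. C9-C8 drops to a single bond. C8-N4 rises to a double bond. N2-C1 goes from a triple bond to a double bond. On the right, C1 carries the former H10 beside the para-bromophenyl ring.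

For both reaction energies the reactant side's energy is taken off the product side's: a difference between the reactant and the product, each at its lowest located minimum; geometries, harmonic frequencies and energies are all computed at B3LYP-D3(BJ)/def2-SVP in the gas phase; the class is one in which one molecule becomes another. The correction of this step is +0.9 kcal/mol: its reaction energy is -21.7 kcal/mol in electronic energy and -20.8 kcal/mol with zero-point energy. The correction is a change in zero-point energy, the energy that every vibration keeps even at absolute zero: as many molecules leave as entered, and what changes is how stiff the vibrations are. Over all 17,607 computed steps in which one molecule becomes another, whatever their class, none larger than 26 non-hydrogen atoms, the corrections centre on a median of 0.0 kcal/mol, with four in five between -0.9 kcal/mol and +1.9 kcal/mol; a step of an unknown class can go by the rule by the count of molecules: its electronic reaction energy alone, with a margin of 1.9 kcal/mol. Counting this class alone, 99 steps give a median correction of +0.7 kcal/mol, four in five between +0.3 kcal/mol and +1.0 kcal/mol; this step lies inside that range. For a further step of the class: add 0.7 kcal/mol to its electronic reaction energy to obtain the one with zero-point energy; margin 0.4 kcal/mol, that range's farthest reach from its median, which covers at least four in five of the counted steps; what the margin covers is the correction's spread, not the error of a reaction energy; this class's margin exceeds half of its median correction (0.4 kcal/mol against 0.7 kcal/mol): four in five counted steps are corrected the same way, by anything from +0.3 kcal/mol to +1.0 kcal/mol, so the class's rule gives the sign rather than the amount. This step by the count of molecules: -21.7 kcal/mol unchanged, against -20.8 kcal/mol from the calculation, a gap of 0.9 kcal/mol, inside the count's margin of 1.9 kcal/mol. With the class's median instead, -21.7 kcal/mol plus 0.7 kcal/mol makes -21.0 kcal/mol, 0.2 kcal/mol away from the computed -20.8 kcal/mol, inside the class's margin of 0.4 kcal/mol; of the two the class's rule lands nearer. On the same geometries the more reliable ωB97M-V/def2-TZVP gives this step an electronic reaction energy of -30.1 kcal/mol.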